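Begin at the reactant end of the path, before any bond has started to change. Take a look at the whole step as drawn: `CC(C)(C)[C@H:5]([CH:1]=[CH2:9])[O:2][C:3]#[N:7]>>CC(C)(C)/[CH:5]=[CH:1]/[CH2:9][N:7]=[C:3]=[O:2]`. The step drawn here, read from left to right, is a [3,3]-sigmatropic rearrangement of an allylic cyanate or thiocyanate to an isocyanate or isothiocyanate.

What do you have on the left? A single open-chain molecule, and the place to start reading it is C5. This carbon is a stereocentre, and it carries four different things: a hydrogen, a tert-butyl group, the oxygen O2 and the vinyl group made of C1 and C9. Follow the oxygen outward. O2 is joined by single bonds to C5 and to C3, and C3 is joined to N7 by a triple bond, so O2, C3 and N7 make up the cyanate group. Now follow the other branch. C1 carries one hydrogen and is double-bonded to C9, a methylene end with two hydrogens.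

What sits on the reacting atoms beyond that? O2, C3 and N7 carry no substituent at all. The tert-butyl group stands on C5, and the hydrogens on C5, C1 and C9 complete the list.

What has to happen to reach the right-hand side? Look at the two ends of the chain. N7 and C9 are unbonded in the reactant and bonded in the product, so N7-C9 is the new bond. O2-C5 breaks, and the oxygen is lost from the carbon chain. C3-O2 rises to a double bond, and N7-C3 drops to a double bond, so the product carries an isocyanate group with C3 between N7 and O2. Along the carbon chain, C5-C1 rises to a double bond and C1-C9 drops to a single bond.

Where does that leave each carbon? C5 still bears its hydrogen and the tert-butyl group, and it is now an alkene carbon and no longer a stereocentre. The new alkene is drawn trans, with the tert-butyl group and C9 on opposite sides. C9 is now a methylene group between C1 and N7.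

Which atoms take part? They are O2, C3, N7, C9, C1 and C5, and at the saddle point they form a ring of six atoms.

At B3LYP-D3(BJ)/def2-SVP in the gas phase: electronic energies, counted from the minimum at the reactant end of the path; a bond's progress is the share made of its change in Wiberg bond order between the path's two ends. This step's barrier is 12.9 kcal/mol and its reaction energy -29.1 kcal/mol. At the saddle point N7-C9 measures 2.49 Å (bond order 0.16) and O2-C5 measures 2.05 Å (bond order 0.33). On the mean the two forming and breaking bonds have come 38% of their way at the saddle point; the 162 steps of its class computed alike show a median of 38%, eight of ten between 34% and 41%: this step lies inside that span. Halved at the median of their reaction energies, -29.8 kcal/mol, these steps show a median of 36% at the saddle points of the more downhill half and of 40% in the other half: in this class the bonds have come less far at the saddle points of the more downhill steps; this step is of the less downhill half. Three classes, computed alike and ordered by their median reaction energies, each with that median and, behind it, the median of how far the bonds have come at its saddle points: a 1,3-dipolar cycloaddition of a nitrile imine to an alkyne, 149 steps: -107.9 kcal/mol, 15%; this step's class, 162 steps: -29.8 kcal/mol, 38%; an azide-tetrazole ring closure, 382 steps: +0.9 kcal/mol, 36%. In this step's class the bonds have come within 4 points of the class's median in eight of ten or more of the steps: so much to allow for on a next step of the class; less far the more downhill that next step is. At the more reliable ωB97M-V/def2-TZVP the median reaction energy for the azide-tetrazole ring closure would be about -5 kcal/mol in place of +0.9 kcal/mol, so over half of the steps counted for it are downhill, not uphill.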